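`CC(C)/[CH:1]=[S+:3]/[O-:2].C[C:9](C(=O)C(F)(F)F)=[CH2:8]`

Let us take this slowly at the board and begin with the groups. C1 bears an isopropyl group and one hydrogen, and a double bond joins it to S3. S3 carries the formal positive charge and is joined to O2, which carries the formal negative charge, so S3 stands in the middle of the chain C1, S3, O2. In the partner, a double bond joins C8 and C9. C8 is a bare methylene end, and C9 bears a methyl group and a ketone carbonyl whose carbon also bears a trifluoromethyl group.

Here is the step as drawn: `CC(C)/[CH:1]=[S+:3]/[O-:2].C[C:9](C(=O)C(F)(F)F)=[CH2:8]>>CC(C)[C@@H:1]1[S:3][O:2][CH2:8][C@:9]1(C)C(=O)C(F)(F)F`.

As drawn, from left to right, this step is a 1,3-dipolar cycloaddition of a sulfine (a thiocarbonyl oxide) to an alkene.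

Reading across the arrow, two bonds form: C1-C9 and O2-C8. C1-S3 drops to a single bond, and C9-C8 drops to a single bond. The product holds a five-membered ring, running C1, S3, O2, C8, C9 and back to C1. In that ring C1 still bears its isopropyl group and its hydrogen, C9 still bears the methyl group and the ketone, and C8 now stands between C9 and O2. Both C1 and C9 are drawn with a defined configuration. The transition state on this path is endo, with the ketone carbonyl s-cis to the reacting C8-C9 double bond, and in it the reacting atoms form a ring of five atoms.

That leaves us questions about the path, and we walk it from the reactant end. We need two conventions for that walk. Unless something else is named, an energy here is an electronic energy at B3LYP-D3(BJ)/def2-SVP in the gas phase, and a barrier is counted from the complex of the two partners. The bond orders are of Wiberg's kind, in the IAO basis.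

Let us put our eyes on C1-C9 and O2-C8: at 25% of the stretch of the path in which the bonds change the electronic energy at B3LYP-D3(BJ)/def2-SVP in the gas phase is 7.7 kcal/mol above the complex of the two partners, with C1-C9 at 2.77 Å (bond order 0.10), O2-C8 at 2.01 Å (0.32).

Where does the transition state lie? The transition state comes at 36% of the stretch of the path in which the bonds change. Judged by how far the bond changes have come, the transition state is early.

How high is the transition state? The calculation gives a barrier of 9.5 kcal/mol in electronic energy above the complex of the two partners at B3LYP-D3(BJ)/def2-SVP in the gas phase. Beside it stands a barrier of 16.9 kcal/mol in electronic energy above the complex of the two partners at ωB97M-V/def2-TZVP//B3LYP-D3(BJ)/def2-SVP in the gas phase.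

Do C1-C9 and O2-C8 change together or one after the other? Along the path C1-C9 lags behind O2-C8. O2-C8 is half changed at 35% of the stretch of the path in which the bonds change, and C1-C9 is half changed at 65% of that stretch.

How many stages does the path have? The path has a single stage.

Now we return to C1-C9 and O2-C8: at 100% of the stretch of the path in which the bonds change the electronic energy at B3LYP-D3(BJ)/def2-SVP in the gas phase is 15.8 kcal/mol below the complex of the two partners, with C1-C9 at 1.72 Å (bond order 0.87), O2-C8 at 1.43 Å (0.96).

At 100% of that stretch the path is not yet at its end: the energy there lies 14.1 kcal/mol above the minimum at the product end of the path. The calculation puts the whole step at a reaction energy in electronic energy between the minima at the two ends of the path at B3LYP-D3(BJ)/def2-SVP in the gas phase that comes to -29.9 kcal/mol. A basis as small as def2-SVP describes oxidised sulfur poorly. This step's reaction energy is better taken from ωB97M-V/def2-TZVP, which on the same geometries gives -26.3 kcal/mol.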